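Notes on `COc1ccc([C:9]2=[CH:5][CH2:8][S:4](=O)(=O)[C@H:2]2C)cc1>>COc1ccc(/[C:9]([CH:5]=[CH2:8])=[CH:2]/C)cc1.O=[S:4]=O`, starting with the groups as drawn. C9 carries an aryl ring with a methoxy group para to the point of attachment, and it has no hydrogen. Its ring neighbour C2 carries a methyl group and one hydrogen, and it is a stereocentre. C5 has one hydrogen and C8 is a plain methylene, with no other group on either of them. S4 sits between C2 and C8 and carries two oxygens, each doubly bonded to it. The reactant is a cyclic sulfone with five ring members, one sulfur and four carbons, and one double bond in the ring, with the aryl ring attached directly to one of its carbons.

Now the change at these atoms. C8-S4 breaks and C2-S4 breaks, and S4 leaves with its two oxygens as sulfur dioxide. C8-C5 rises to a double bond, C9-C2 rises to a double bond, and C5-C9 drops to a single bond. The ring is gone, and what remains is an open-chain diene: C8 is now a terminal methylene, C2 is a double-bonded carbon bearing the methyl group, and C9 bears the aryl ring between the two double bonds.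

For this reaction's class there is a card (the numbers of one class's reactions, counted together), made from 36 reactions that we computed ourselves; as drawn, each is a cheletropic loss of sulfur dioxide from a 3-sulfolene to a diene; they all start from a 2-methyl-3-sulfolene with a group at position 3, or a 2-phenyl-3-sulfolene with a group at position 3 or 4; for each the path counted is the one that forms the new stereogenic double bond in the (E) form. All energies here are electronic, at ωB97M-V/def2-TZVP//B3LYP-D3(BJ)/def2-SVP in the gas phase, and a barrier is measured from the minimum at the reactant end of the path. Half of the card's barriers lie under 36.9 kcal/mol, half over it; the middle eight tenths reach from 29.6 kcal/mol to 38.4 kcal/mol. As an estimate for a member left out, the median of the others has a mean absolute error of 2.7 kcal/mol; for 53% of the members it lies within two kcal/mol. Made without this reaction, the estimate is 36.9 kcal/mol. Calculated, this reaction's barrier is 37.6 kcal/mol. Held against the range that eight in ten of the card's barriers fill, this barrier lies inside it. The estimate came out 0.7 kcal/mol too low, a miss smaller than the card's mean error of 2.7 kcal/mol. The two breaking bonds go by length on the card: the shorter of each reaction with the shorter ones, the longer with the longer; at the saddle point, for the shorter breaking bond (C2-S4 here) eight of ten of the card's reactions have 2.13 Å to 2.29 Å, the card estimates 2.22 Å, and the calculation gives 2.17 Å; for the longer breaking bond (C8-S4 here) eight of ten of the card's reactions have 2.41 Å to 2.49 Å, the card estimates 2.44 Å, and the calculation gives 2.48 Å.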